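`C[C:4]#[N+:1][N-:2][C:6](c1ccoc1)=[O:9]`

A methyl group sits on C4 and a furan ring on C6, attached through the ring carbon two bonds away from the furan oxygen, in the reaction `C[C:4]#[N+:1][N-:2][C:6](c1ccoc1)=[O:9]>>C[c:4]1[n:1][n:2][c:6](-c2ccoc2)[o:9]1`. As drawn, from left to right, this step is a ring closure of an N-acyl nitrile imine to a 1,3,4-oxadiazole. Both sides hold one molecule each. The reactant is an open chain in which C4 is joined to N1 by a triple bond. N1 bears a formal positive charge and N2 a formal negative charge. C6 is the carbon of a carbonyl group, with O9 as its oxygen, and it is bonded to N2 by a single bond. The product is a neutral five-membered ring of C4, N1, N2, C6 and O9, and the two formal charges of the reactant are absent from it. One new bond stands on the product side: C4-O9, which joins the carbon of the former triple bond to the carbonyl oxygen and closes the ring. No bond between two atoms is gone; three drawn bonds change their multiplicity. C6-O9 drops to a single bond. N2-C6 rises to a double bond. C4-N1 drops from a triple to a double bond. Throughout this class one molecule becomes another; the two reaction energies told here are taken between the reactant and the product, each at its lowest located minimum, as the product side's energy less the reactant side's; a single level serves throughout, B3LYP-D3(BJ)/def2-SVP in the gas phase, for geometries and harmonic frequencies too. This step's reaction energy: -31.6 kcal/mol in electronic energy, -29.7 kcal/mol with zero-point energy; the correction is +1.9 kcal/mol. With the count of molecules unchanged no vibration is won from free motion or lost to it; each vibration holds zero-point energy even at absolute zero, and the correction comes from how stiff the vibrations are on either side. Over all 14,077 computed steps in which one molecule becomes another, whatever their class, none larger than 26 non-hydrogen atoms, the corrections have their median at 0.0 kcal/mol; -0.9 kcal/mol to +1.8 kcal/mol holds four in five; where no class is known, nothing is added to the electronic reaction energy; keep a margin of 1.8 kcal/mol. In this one class 134 steps are counted: median correction +1.6 kcal/mol, four fifths of them between +1.5 kcal/mol and +1.9 kcal/mol; this step's own correction lies at the upper end of that range. For a further step of the class: add 1.6 kcal/mol to its electronic reaction energy to obtain the one with zero-point energy; margin 0.3 kcal/mol (how far that range reaches from its median); neither margin says how accurate a reaction energy is at this level: each measures the spread of the correction. Worked on this step, the rule by the count of molecules keeps -31.6 kcal/mol; computed: -29.7 kcal/mol; 1.9 kcal/mol apart, outside the count's margin of 1.8 kcal/mol. Worked with the class's median, -31.6 kcal/mol plus 1.6 kcal/mol comes to -30.0 kcal/mol, 0.3 kcal/mol from the computed -29.7 kcal/mol, inside the class's margin of 0.3 kcal/mol; on this step the class's rule is the closer of the two. This step's electronic reaction energy is better taken from ωB97M-V/def2-TZVP, which on the same geometries gives -39.6 kcal/mol.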